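`CO[C:3]1=[C:7](O[Si](C)(C)C)[CH2:4][C:1](=O)[O:8][CH2:2]1>>CO[C:3]([C:7](O[Si](C)(C)C)=[CH2:4])=[CH2:2].O=[C:1]=[O:8]`

`CO[C:3]1=[C:7](C(C)(C)C)[CH2:4][C:1](=O)[O:8][CH2:2]1>>CO[C:3]([C:7](C(C)(C)C)=[CH2:4])=[CH2:2].O=[C:1]=[O:8]`

One class holds both reactions shown: taken from left to right as drawn, either one is a retro-hetero-Diels-Alder loss of carbon dioxide from a 3,6-dihydro-2-pyranone to a diene.

Same in the trimethylsiloxy member and the tert-butyl member: the left-hand side is one molecule with a six-membered ring, and the right-hand side is two molecules, an open-chain diene and carbon dioxide. Ring order as drawn: C1, O8, C2, C3, C7, C4, back to C1. C1 carries the carbonyl oxygen, C3 carries the methoxy group, and C2 and C4 are the ring methylenes. Two ring bonds are gone on the right-hand side: C4-C1 breaks and C2-O8 breaks. No new pair of atoms is joined. O8-C1 rises to a double bond, which gives the carbon dioxide. C4-C7 rises to a double bond, C3-C2 rises to a double bond, and C7-C3 drops to a single bond, which gives the diene chain C2, C3, C7, C4 with its methylene ends at C2 and C4. The one changed group stands on C7 on both sides: a trimethylsiloxy group, joined through its oxygen, in the trimethylsiloxy member, and a tert-butyl group, joined through its central carbon, in the tert-butyl member. So the group sits on an atom whose bonds change, next to C4 and C3, and two bonds from C2.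

Reactants and products keep their gas-phase structures, and the solvent model is applied to these in a single-point calculation; either member's reaction energy is a difference between the separate, relaxed molecules of the two sides: right-hand side less left-hand side; lower means more negative or less positive, and a lower member is named only where the two differ by more than 1.0 kcal/mol; the level B3LYP-D3(BJ)/def2-SVP and electronic energy are common to the four reaction energies.

In the gas phase the trimethylsiloxy member shows a reaction energy of -2.1 kcal/mol, the tert-butyl member one of -1.6 kcal/mol; neither is named as the lower, since 0.5 kcal/mol is too close to call.

In a conductor-like polarizable continuum model of acetonitrile, 0.5 kcal/mol is computed as the reaction energy of the trimethylsiloxy member, 2.6 kcal/mol as that of the tert-butyl member; the difference comes to 2.1 kcal/mol, and the lower value belongs to the trimethylsiloxy member.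

The tert-butyl member's reaction energy less the trimethylsiloxy member's equals the energy of an exchange on paper, in which the tert-butyl member's reaction runs forwards and the trimethylsiloxy member's backwards.

The shifts from the gas phase to the conductor-like model of acetonitrile are +2.6 kcal/mol (the trimethylsiloxy member) and +4.2 kcal/mol (the tert-butyl member); the difference reads +0.5 kcal/mol in the gas phase and +2.1 kcal/mol in the conductor-like model of acetonitrile and so changes by 1.6 kcal/mol.

From 247 reactions of this class 300 pairs were formed and counted: the median sizes are 3.2 kcal/mol for the shift of a reaction energy and 0.5 kcal/mol for the change of a difference; in eight pairs out of ten the change stays at 1.0 kcal/mol or less; 215 pairs can be ranked in the gas phase, and in the conductor-like model of acetonitrile the ranking is unchanged in 198, reversed in 1 and lost, as too close, in 16; this pair was itself counted.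

For one more pair from the class, take the difference as it stands in the gas phase and use that value in the conductor-like model of acetonitrile: eight pairs out of ten stay within 1.0 kcal/mol; in 198 of the 215 ranked pairs the lower member stays the same; the 0.5 kcal/mol of a difference compares with 3.2 kcal/mol for a reaction energy on its own: at least double; agreement between the two settings is counted; the accuracy of the continuum model is a separate matter.

The rule, applied to this pair, misses by 1.6 kcal/mol, outside the 1.0 kcal/mol allowed; and a ranking is possible in the conductor-like model of acetonitrile (the trimethylsiloxy member lower) but not in the gas phase.

How often such an estimate holds was counted on some computed cases of the class; for further cases it may hold less often.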